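For the reaction `c1cc2c(cc1)CCN(C[C:5]#[CH:9])[C@@H]2C.c1(ccc(cc1)F)C[N:4]=[N+:2]=[N-:8]>>[cH:9]1[n:4]([n:2][n:8][c:5]1CN1CCc2c(cccc2)[C@H]1C)Cc1ccc(cc1)F`, how large is the barrier, and how long are C9-N4 and C5-N8 in the transition state?

The substrate carries a terminal alkyne: C9 bears the hydrogen and C5 bears a methylene group attached to a ring nitrogen. That nitrogen sits in a six-membered ring fused to a benzene ring, next to the carbon with the methyl group. The fluorobenzyl azide is a chain of three nitrogens, N4, N2 and N8, and N4 bears the benzyl carbon. As drawn, N2 carries a positive and N8 a negative formal charge. Two bonds form, C9-N4 and C5-N8. The product holds a five-membered triazole ring. Read left to right, the step is a cycloaddition of an azide to a terminal alkyne that gives the 1,4-triazole.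

The forecaster saw the structures, the bonds that change, the method and what was asked, and no number. The forecaster judged that neither partner was activated. It reasoned that the aminomethyl group on the alkyne would withdraw only weakly, and that the para fluorine would be too remote to matter. The forecaster expected a barrier typical of unactivated azide and alkyne pairs. It reasoned that the main cost would be the bending of both partners out of linearity, and that bond formation would repay only a small part of it early. It thought that the rings and the polar azide would stick together in the reactants, and that some of this contact would be lost at the compact saddle point. It concluded that this loss would add to the barrier.

The forecaster reasoned that N8 was the less hindered end of the azide and, mistakenly, that it carried more of the electron density (the substituted N4 is in fact the more electron-rich end), and so concluded that C5-N8 should be the shorter of the two forming bonds. It expected C9-N4 to be the longer one because N4 bore the benzyl group, even though its partner C9 was unhindered.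

Now the calculation. The energies and structures are those of the neural network potential OrbMol v2. The potential was fitted to ωB97M-V/def2-TZVPD. Geometries and energies both include a correction from a small network trained on related steps at the potential's target DFT level. In this answer, gas-phase electronic energy is meant, counted from the complex of the two partners.

For this step the computation returns a barrier that comes to 22.8 kcal/mol. The blind guess of 23.0 kcal/mol for the barrier proved 0.2 kcal/mol too high. Next comes a -72.7 kcal/mol reaction energy from one end of the path to the other. A single conformer and arrangement of the partners was followed, and a lower one may exist.

Then the geometry. The charges and the Wiberg bond orders come from GFN2-xTB. Within the alkyne and the azide, the saddle point shows C9-C5 with a bond order of 2.58 at the transition state, N4-N2 with a bond order of 1.46 and N2-N8 with a bond order of 2.09. The forming bonds appear there as C9-N4 with a bond order of 0.25 and C5-N8 with a bond order of 0.26. The triazole ring of the product has a C9-N4 distance of 1.35 Å at the path's product end and C5-N8 at 1.36 Å at the path's product end.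

Back at the saddle point, the computed structure has C9-N4 of length 2.14 Å in the transition state. The guess of 2.25 Å for C9-N4 lay 0.11 Å too long. At C5 the same structure has a C5-N8 length of 2.17 Å in the transition structure. The guess of 2.16 Å for C5-N8 came out 0.01 Å too short.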